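Notes to self on the closure of `CC(C(=O)O)=C(O)O` to `CC1=C(O)OC1(O)O`. The forecaster thought first of a four-atom electrocyclic closure, in which the ends of a short conjugated chain would have to be bent toward each other. It reasoned that such a closure should be intrinsically unfavourable. The forecaster argued that the open chain would have to leave its planar arrangement, and that the ring product would give up the conjugation between the acid group and the alkene. On the barrier, the forecaster concluded that it should be that of an unsaturated four-membered ring made from an open chain. The forecaster judged that the product should lie above the reactant in energy, so it expected a transition state close to the product in look. The forecaster inferred that the new carbon-oxygen bond should then be largely made at the saddle point, and it guessed a distance only a little above the final bond length.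

Now the structures as drawn, with labels: `C[C:7]([C:2](O)=[O:9])=[C:1](O)O>>C[C:7]1=[C:2](O)[O:9][C:1]1(O)O`. C1 carries two hydroxyl groups and is joined to C7 by a double bond. C7 carries the methyl group and the acid carbon C2, whose carbonyl oxygen is O9. C1-O9 forms, so a ring of four atoms closes: C1, C7, C2 and O9. C1-C7 drops to a single bond. C2-C7 rises to a double bond. C2-O9 drops to a single bond. Nothing leaves and no hydrogen moves in the drawn equation.

What does the saddle point look like? The calculation finds a single imaginary frequency of 231i cm-1, and along the path the bonds change in one stage. For the new bond it gives C1-O9 measuring 1.94 Å at the transition state, to be set beside C1-O9 measuring 1.57 Å at the product end of the path. A note on conventions for the next items: charges are IAO charges and bond orders are Wiberg bond orders in the IAO basis, at B3LYP-D3(BJ)/def2-SVP. The ring at the saddle point shows a C1-O9 bond order of 0.39 at the transition state and a C1-C7 bond order of 1.00. The other two ring bonds show a C2-C7 bond order of 1.46 and a C2-O9 bond order of 1.24. As for progress, C1-O9 stands at 53% of its change in bond order. On the charges, the calculation gives a charge of 0.46 e on C1 at the reactant end of the path and a charge of -0.51 e on O9. At the top of the path it gives a charge of 0.58 e on C1 at the transition state and a charge of -0.55 e on O9.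

How high is the climb? Convention for the energies: energies are given in electronic energy at ωB97M-V/def2-TZVP//B3LYP-D3(BJ)/def2-SVP in the gas phase, unless something else is named, and a barrier is counted from the minimum at the reactant end of the path. The calculation gives a 52.3 kcal/mol barrier in electronic energy above the minimum at the reactant end of the path at ωB97M-V/def2-TZVP//B3LYP-D3(BJ)/def2-SVP in the gas phase. Across the methods, the same saddle point gives a barrier in electronic energy above the minimum at the reactant end of the path in the gas phase of 57.1 kcal/mol at B3LYP-D3(BJ)/def2-SVP, 54.5 kcal/mol at M06-2X/def2-TZVP and 52.3 kcal/mol at ωB97M-V/def2-TZVP. From end to end the calculation gives a reaction energy of 47.9 kcal/mol in electronic energy between the minima at the two ends of the path at ωB97M-V/def2-TZVP//B3LYP-D3(BJ)/def2-SVP in the gas phase.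

Verdicts, item by item. On the height: the blind forecast of 36.0 kcal/mol for the barrier in electronic energy above the minimum at the reactant end of the path at ωB97M-V/def2-TZVP//B3LYP-D3(BJ)/def2-SVP in the gas phase came out 16.3 kcal/mol too low. On the distance: the blind forecast of 1.85 Å for C1-O9 at the transition state came out 0.09 Å too short, which counts as a hit. On where the saddle point lies along the path: the blind forecast that the transition state would be late does not hold: the saddle point is central.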